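`C[Si-:8](C)[S@@H+:1]Cc1ccccc1Cl`

Si8-H1 has to be made and S1-H1 has to be broken in `C[Si-:8](C)[S@@H+:1]Cc1ccccc1Cl>>C[SiH:8](C)[S:1]Cc1ccccc1Cl`. As drawn, from left to right, this step is a shift of a hydrogen from sulfur to silicon in the Lewis adduct of a silylene with a single thiol molecule, the second half of the insertion into the S-H bond, computed in the gas phase. On the left, the silicon atom Si8 bears two methyl groups and a bond to S1, and it carries a formal negative charge. It has no hydrogen of its own. The sulfur atom S1 carries the formal positive charge and has three bonds: one to Si8, one to H1 and one to a methylene carbon. That methylene carbon stands on a benzene ring, and the neighbouring ring carbon bears a chlorine atom. The molecule as a whole is neutral, with its two opposite charges on directly bonded atoms. H1 is the one hydrogen on S1, and it is attached to no other atom. H1 and Si8 are both attached to S1, so the new bond joins two neighbours of S1. New in the product is the Si8-H1 bond. Si8 now bears four bonds and S1 bears two, to Si8 and to the methylene carbon, and neither atom carries a formal charge. In the steps of this class one molecule passes through the saddle point; either barrier is a height above the reactant at its lowest located minimum; energies, harmonic frequencies and geometries are from B3LYP-D3(BJ)/def2-SVP, the gas ideal, 1 atm, 298.15 K. Zero-point energy, thermal enthalpy and entropy all change on the way up; the first two changes, and minus the temperature times the third, make the electronic barrier a free energy of activation. This step's barrier goes from 12.6 kcal/mol in electronic energy to 9.6 kcal/mol in free energy: by -3.0 kcal/mol. -0.6 kcal/mol is the entropy term by itself: translation and nearly all rotation of the single molecule carry through to the saddle point unchanged. With 141 of the class's steps counted the median correction is -2.2 kcal/mol; four in five range from -2.8 kcal/mol to -1.7 kcal/mol; the step told here lies under that range. The rule to carry over: electronic barrier less 2.2 kcal/mol gives the barrier in free energy, within 0.6 kcal/mol for at least four in five counted steps. Applied here the rule yields 10.4 kcal/mol, the calculation 9.6 kcal/mol; that leaves 0.8 kcal/mol, which is outside the margin.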